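`C[CH2:6][OH:3].COC(=O)C[N:2]=[CH2:8]>>C[CH:6]=[O:3].COC(=O)C[NH:2][CH3:8]`

`C[CH2:6][OH:3].CC(C)[N:2]=[CH2:8]>>C[CH:6]=[O:3].CC(C)[NH:2][CH3:8]`

Each of the two reactions drawn here, read from left to right, is an uncatalysed transfer of two hydrogens from an alcohol to an imine.

In the (methoxycarbonyl)methyl member and the isopropyl member alike, the alcohol is ethanol, and the imine ends in the same methylene carbon, C8, double-bonded to N2. On the ethanol side the reacting atoms are O3, its hydroxyl hydrogen H3, the carbon C6 that bears the oxygen, and H6, one of the hydrogens on C6. Both reactions make and break the same bonds. H6-C6 and O3-H3 break; H6-C8 and H3-N2 form. H6 passes from carbon to carbon, and H3 from oxygen to nitrogen. C6-O3 rises to a double bond, and C8-N2 drops to a single bond. The one group that is changed sits on N2, an atom that gains a bond. In the (methoxycarbonyl)methyl member, N2 carries a methylene carbon joined to a methyl ester, so the ester group stands one carbon away from N2. In the isopropyl member, N2 carries a carbon with two methyl groups and one hydrogen. Ethanol ends up as acetaldehyde in both. The imine ends up as a secondary amine with a new methyl group on nitrogen, built from C8, and the changed group still in place on N2.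

One set of geometries, from B3LYP-D3(BJ)/def2-SVP, serves both levels; gaps of 1.0 kcal/mol or less are left uncalled; both members' barriers are counted from the separated molecules; all barriers here are electronic energies in the gas phase. At B3LYP-D3(BJ)/def2-SVP, the (methoxycarbonyl)methyl member has a barrier of 14.1 kcal/mol and the isopropyl member one of 17.3 kcal/mol; the (methoxycarbonyl)methyl member's is the lower by 3.2 kcal/mol. At B3LYP-D3(BJ)/def2-TZVP the barrier is 21.1 kcal/mol for the (methoxycarbonyl)methyl member and 23.3 kcal/mol for the isopropyl member; the gap is 2.2 kcal/mol, and the lower barrier is the (methoxycarbonyl)methyl member's. From B3LYP-D3(BJ)/def2-SVP to B3LYP-D3(BJ)/def2-TZVP the (methoxycarbonyl)methyl member's barrier moves by +7.0 kcal/mol and the isopropyl member's by +6.0 kcal/mol; the gap between the two, counted as the isopropyl member's barrier less the (methoxycarbonyl)methyl member's, changes from +3.2 kcal/mol to +2.2 kcal/mol, by 1.0 kcal/mol. Across 192 counted pairs of 189 reactions in this class, a barrier's move has a median size of 5.8 kcal/mol, a gap's move one of 0.3 kcal/mol, and eight of ten gaps move by no more than 0.8 kcal/mol; where the gap is called at B3LYP-D3(BJ)/def2-SVP, in 103 pairs, the order holds at B3LYP-D3(BJ)/def2-TZVP in 87, turns in none and is too close to call in 16; this pair is among those counted. Where a further pair of the class comes in, what the gap is at B3LYP-D3(BJ)/def2-SVP serves as the estimate at B3LYP-D3(BJ)/def2-TZVP, and eight of ten stay within 0.8 kcal/mol of that; a single barrier is another matter: its median move, 5.8 kcal/mol, is at least twice the gap's, 0.3 kcal/mol; how true either level is lies outside these numbers. With 1.0 kcal/mol, the move of this pair's gap lies beyond the allowance of 0.8 kcal/mol; the order of the two holds, with the (methoxycarbonyl)methyl member the lower at B3LYP-D3(BJ)/def2-SVP as at B3LYP-D3(BJ)/def2-TZVP.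

How often such an estimate holds was counted on some computed cases of the class; for further cases it may hold less often.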